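On seeing the structures, the forecaster thought of a formyl group changing places. We draw the reactant on the board as `C[C:6](N[N:8](N)[CH:1]=O)=[O:4]` and the product next to it as `C[C:6]1([O:4][CH:1]=O)N[N:8]1N`. Reading the two drawings is free for all of us. The formyl carbon C1 sits on N8 at the start and on O4 at the end. N8-C1 breaks, and C1-O4 forms. N8-C6 forms as well, and this closes a ring of three atoms, two nitrogens and the carbon C6. C6-O4 drops to a single bond. In the product C6 carries a methyl group, the formyloxy group and both ring nitrogens. The four reacting atoms N8, C1, O4 and C6 make up a ring of four atoms at the transition state.

Now the reasoning of somebody who has only these drawings. The forecaster reasoned that everything on the product side would be costly. It thought that the small ring, the lost conjugation of the formyl group with N8 and the lost double bond of the acetyl group would be only partly paid back by the new formate ester. The forecaster pictured all four atoms partially bonded at once, and it judged that such an arrangement would give poor orbital overlap at every centre. The barrier was therefore expected to be very high. The forecaster argued that a costly product should pull the transition state toward the product side. It expected the new bond from N8 to the acetyl carbon to be fairly short already, and it expected the bond from N8 to the formyl carbon to be stretched beyond a normal single bond but still present.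

Let us go through the geometry as the calculation gives it. We begin with the bond that has to go, and the calculation gives N8-C1 measuring 1.38 Å at the reactant end of the path. At the saddle point it gives 1.48 Å for N8-C6 and 1.81 Å for C1-O4 and 1.67 Å for N8-C1 at the transition state. For the two new bonds we also want the end values, and these are N8-C6 measuring 1.44 Å at the product end of the path and C1-O4 measuring 1.34 Å.

Lengths say one thing, and bond orders let us ask how far each bond has come. A word on the bookkeeping: the bond orders are of Wiberg's kind, in the IAO basis and the charges are IAO charges, at B3LYP-D3(BJ)/def2-SVP. For the ring-closing bond, N8-C6 stands at 82% of its change in bond order at the transition state. For the acyl transfer, C1-O4 stands at 41% of its change in bond order, and N8-C1 stands at 46% of its change in bond order. Between the two new bonds, the bond order of N8-C6 at the transition state, 0.79, is larger than that of C1-O4, 0.45. On the sequence of these two, along the path N8-C6 changes before C1-O4. As for the overall course, along the path the bonds change in one stage. The carbonyl of the acetyl group shows a bond order of 1.18 for C6-O4 at the transition state. Over the whole set, on average the three forming and breaking bonds stand at 57% of their change in bond order.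

The charges tell us how the four atoms look on the way. On the oxygen the calculation gives a charge of -0.46 e on O4 at the reactant end of the path and a charge of -0.53 e on O4 at the transition state. On the nitrogen it gives a charge of -0.02 e on N8 at the reactant end of the path and a charge of 0.05 e on N8 at the transition state.

Now we need energies, and the convention comes with them: what follows is electronic energy at M06-2X/def2-TZVP on geometries from B3LYP-D3(BJ)/def2-SVP in the gas phase wherever nothing else is named, with each barrier counted from the minimum at the reactant end of the path. For the climb the calculation gives a barrier of 71.1 kcal/mol in electronic energy above the minimum at the reactant end of the path at M06-2X/def2-TZVP//B3LYP-D3(BJ)/def2-SVP in the gas phase. Between the two ends it gives a reaction energy of 33.7 kcal/mol in electronic energy between the minima at the two ends of the path at M06-2X/def2-TZVP//B3LYP-D3(BJ)/def2-SVP in the gas phase.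

We can now take the four guesses one at a time. On the height of the climb, the blind forecast of 55.0 kcal/mol for the barrier in electronic energy above the minimum at the reactant end of the path at M06-2X/def2-TZVP//B3LYP-D3(BJ)/def2-SVP in the gas phase came out 16.1 kcal/mol too low. On the ring-closing bond, the blind forecast of 1.85 Å for N8-C6 at the transition state came out 0.37 Å too long. On the bond to the formyl carbon, the forecast of 1.95 Å for N8-C1 came out 0.28 Å too long. On the place of the saddle point along the path, the blind forecast that the transition state would be late does not hold: this is a central transition state.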